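`CC(=O)[CH:3]=[N+:1]=[N-:8].C/[CH:2]=[CH:9]/C`

Five reacting atoms form the ring at the saddle point: C3, N1 and N8 of the diazo compound, with C9 and C2 of the alkene, in the reaction `CC(=O)[CH:3]=[N+:1]=[N-:8].C/[CH:2]=[CH:9]/C>>CC(=O)[C@H:3]1[N:1]=[N:8][C@H:9](C)[C@H:2]1C`.

The step drawn here, read from left to right, is a 1,3-dipolar cycloaddition of a diazo compound to an alkene.

What does the diazo compound bring? It brings a chain of three atoms: C3, N1 and N8. C3 carries one hydrogen and an acetyl group, whose carbonyl carbon is bonded directly to C3 and also bears a methyl group. N1, the middle atom of the chain, bears the formal positive charge. N8, the end atom, bears the formal negative charge. C3-N1 is drawn as a double bond, and so is N1-N8.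

What does the alkene bring? It brings two carbons, C2 and C9, joined by a double bond. Each carries one hydrogen and one methyl group, and the two methyl groups are drawn trans across C2-C9.

Which bonds form? There are two. C3-C2 forms, joining the carbon end of the chain to one alkene carbon. N8-C9 forms, joining the nitrogen end of the chain to the other alkene carbon.

Which drawn bonds change their order? C3-N1 drops to a single bond, and C2-C9 drops to a single bond. N1-N8 is drawn double on both sides of the arrow.

What is new in the product? It has a ring of five atoms, closed by the two new bonds, with a nitrogen-nitrogen double bond in the ring and no formal charges. C3 now bears the acetyl group and a hydrogen, while C9 and C2 each bear a methyl group and a hydrogen. All three ring carbons are drawn as stereocentres.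

Both barriers count from the separated molecules, at B3LYP-D3(BJ)/def2-SVP in the gas phase, with geometries and harmonic frequencies of that level; in this class two molecules meet at the saddle point.

Zero-point energy is what a molecule's vibrations keep at absolute zero; a barrier takes in its change from starting point to saddle point.

16.9 kcal/mol in electronic energy, 18.5 kcal/mol with zero-point energy: a correction of +1.6 kcal/mol.

Four in five of 641 counted reactions of the class show a correction from +1.2 kcal/mol to +2.0 kcal/mol, median +1.6 kcal/mol.

Adding 1.6 kcal/mol to the electronic barrier of each of these reactions gave the one with zero-point energy to within 0.4 kcal/mol in at least four cases in five: the margin to keep.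

16.9 kcal/mol plus 1.6 kcal/mol makes 18.5 kcal/mol; computed: 18.5 kcal/mol; the gap, 0.0 kcal/mol, lies inside the margin.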